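`C/[N+:2]([CH2-:8])=[CH:9]/c1ccc([N+](=O)[O-])cc1.Cl[C:5]#[CH:3]`

Look at the group on C5: that is the single change between these two reactions. In the chloro member a chlorine atom stands on C5, in the methyl member a methyl group, and every other atom stays as it was. Write out the chloro reaction: `C/[N+:2]([CH2-:8])=[CH:9]/c1ccc([N+](=O)[O-])cc1.Cl[C:5]#[CH:3]>>C[N:2]1[CH2:8][CH:3]=[C:5](Cl)[C@@H:9]1c1ccc([N+](=O)[O-])cc1`. The methyl reaction, drawn the same way: `C/[N+:2]([CH2-:8])=[CH:9]/c1ccc([N+](=O)[O-])cc1.C[C:5]#[CH:3]>>C[N:2]1[CH2:8][CH:3]=[C:5](C)[C@H:9]1c1ccc([N+](=O)[O-])cc1`.

What can you read off these drawings? In the partner shared by both reactions, N2 carries a formal positive charge. C8 is the negatively charged methylene end on N2, and C9, the carbon bearing the nitrophenyl ring, is joined to N2 by a double bond. The other partner brings the triple bond between C5 and C3, with a hydrogen on C3. Two bonds form, C9-C5 and C8-C3. The product is a five-membered ring holding one nitrogen.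

Where does the varied group stand relative to all this? Directly on a reacting atom: C5 gains a bond in this step, and C3, its neighbour, gains the other one. That leaves you with open questions. How high is the barrier in each member? How far has each new bond come at the transition state? And where does the step end?

Take the barrier, and with it the convention for energies: unless something else is named, an energy here is an electronic energy at ωB97M-V/def2-TZVP on geometries from B3LYP-D3(BJ)/def2-SVP in the gas phase and a barrier is counted from the separated molecules. In the calculation, going from the methyl member to the chloro member lowers the barrier in electronic energy above the separated molecules at ωB97M-V/def2-TZVP//B3LYP-D3(BJ)/def2-SVP in the gas phase by 2.3 kcal/mol, from 4.3 kcal/mol to 2.0 kcal/mol.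

Now go to the transition state of each member, and keep the two apart as you read. For following the bonds you need one definition: by bond order is meant the Wiberg bond order in the IAO basis, at B3LYP-D3(BJ)/def2-SVP. Where on the path do these saddle points stand? The calculation finds that the transition state is early in both members.

Start with C9-C5, the bond that ends on the varied carbon. Does the group on C5 alter its progress, or the mean of the two forming bonds? The computed structures give the answer: the two members are about the same in the mean share of their change in bond order that the two forming bonds have made and the share of its change in bond order that C9-C5 has made, all at the transition state.

Then turn to C8-C3, the bond at the neighbouring carbon. How far has it come? In the calculation, the share of its change in bond order that C8-C3 has made at the transition state of the chloro member, 21%, is smaller than that at the transition state of the methyl member, 28%. And within the chloro member, how do its two forming bonds stand against each other? There, at the transition state of the chloro member, C8-C3 and C9-C5 are about equally far along.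

How evenly do the two bonds change in each member? The computed value is clear: the synchronicity at the transition state of the chloro member, 0.88, is larger than that at the transition state of the methyl member, 0.73.

Where does the step end? Each member closes its ring, and the calculation finds that the reaction energy in electronic energy between the separate, relaxed molecules of the two sides at ωB97M-V/def2-TZVP//B3LYP-D3(BJ)/def2-SVP in the gas phase for the chloro member, -91.1 kcal/mol, is lower than that for the methyl member, -83.1 kcal/mol.

Now set a second pair of barriers beside the first, and judge for yourself what the change of method does: the barrier in electronic energy above the separated molecules at B3LYP-D3(BJ)/def2-SVP in the gas phase for the chloro member, -0.2 kcal/mol, is lower than that for the methyl member, 1.4 kcal/mol.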